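A: The forecaster saw the structures, the bonds that change, the level, the medium and the question. It saw no number from the calculation, neither an energy nor a length.

B: Then put the structures down as they were drawn.

A: As drawn: `[H]/N=[CH:6]\[O:2][CH:7]=O>>O=[C:7]=[O:2].N=[CH2:6]`

B: Walk me along the atoms of the reactant.

A: H7 sits on C7. C7 also carries a doubly bonded oxygen and the single-bonded O2. O2 links on to C6, and C6 is double-bonded to nitrogen. On the right stand carbon dioxide, which holds C7 and O2, and a second product, which holds C6 and H7 and keeps the carbon-nitrogen double bond.

B: So what has to happen?

A: C6-H7 forms, C7-H7 breaks and C6-O2 breaks. C7-O2 rises to a double bond. The reacting atoms C6, O2, C7 and H7 form a ring of four atoms at the transition state.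

B: What did the forecaster make of that ring?

A: The forecaster reasoned that four-center hydrogen shifts are costly. It argued that the hydrogen must pass through acute angles at the bridging atoms, with poor overlap.

B: Anything working the other way?

A: The forecaster pictured H7 arriving at C6 as a hydride-like unit. It thought that C6 would accept that hydrogen reasonably well. It reasoned that the carbon-nitrogen double bond could take on anionic character at nitrogen. The forecaster argued that O2 would be well stabilized in carbon dioxide, a very stable product.

B: So the pull of the product would settle the height?

A: The forecaster judged that this pull would lower the barrier relative to a purely hydrocarbon shift. It reasoned that the pull could not remove the cost of the small ring. The forecaster concluded with one figure for the barrier from those two opposing terms.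

B: And the geometry of the saddle point?

A: The forecaster reasoned that a step with that pull and that small ring should stand roughly midway along the path. It guessed one length for C6-O2 and one for C6-H7. The forecaster concluded that the position would be central.

B: Now the calculation. What energies does it work with?

A: Unless something else is named, an energy here is an electronic energy at ωB97M-V/def2-TZVP on geometries from B3LYP-D3(BJ)/def2-SVP in the gas phase, and a barrier is counted from the minimum at the reactant end of the path.

B: How high is the climb?

A: With the saddle point and the minima on both sides kept as optimised at B3LYP-D3(BJ)/def2-SVP, the barrier in electronic energy above the minimum at the reactant end of the path in the gas phase comes to 56.4 kcal/mol at B3LYP-D3(BJ)/def2-SVP, 64.0 kcal/mol at M06-2X/def2-TZVP and 61.6 kcal/mol at ωB97M-V/def2-TZVP. The blind forecast of 55.0 kcal/mol for the barrier in electronic energy above the minimum at the reactant end of the path at ωB97M-V/def2-TZVP//B3LYP-D3(BJ)/def2-SVP in the gas phase lies 6.6 kcal/mol under the calculated value.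

B: How do the two ends of the path compare?

A: The step comes with a reaction energy in electronic energy between the minima at the two ends of the path at ωB97M-V/def2-TZVP//B3LYP-D3(BJ)/def2-SVP in the gas phase that comes to -18.5 kcal/mol.

B: What motion carries the atoms over the top?

A: The optimised saddle point has a single imaginary frequency of 1021i cm-1. Of the stretching of the three forming and breaking bonds in the imaginary mode, C6-H7 makes up 62%. Of the stretching of the three forming and breaking bonds in the imaginary mode, C7-H7 makes up 34%. Of the stretching of the three forming and breaking bonds in the imaginary mode, C6-O2 makes up 4%.

B: Give me the lengths, bond by bond.

A: Take the forming bond: C6-H7 at 1.11 Å at the product end of the path, and C6-H7 at 1.55 Å at the transition state. The forecast of 1.45 Å for C6-H7 is 0.10 Å shorter than the calculated value and counts as a hit.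

B: And the bond to oxygen that breaks?

A: It runs from C6-O2 at 1.38 Å at the reactant end of the path to C6-O2 at 1.98 Å at the transition state. The forecast of 1.85 Å for C6-O2 is 0.13 Å shorter than the calculated value and counts as a hit.

B: The old bond of the hydrogen?

A: It goes from C7-H7 at 1.11 Å at the reactant end of the path to C7-H7 at 1.29 Å at the transition state. C7-H7 at the transition state, 1.29 Å, is shorter than C6-H7, 1.55 Å.

B: Now the electrons around those atoms.

A: The charges are IAO charges and the bond orders are of Wiberg's kind, in the IAO basis, at B3LYP-D3(BJ)/def2-SVP. The saddle point carries a C6-H7 bond order of 0.28 at the transition state, a C7-H7 bond order of 0.54 and a C6-O2 bond order of 0.30. Next to these comes a C7-O2 bond order of 1.44. The bridging oxygen has -0.32 e on O2 at the reactant end of the path and -0.46 e on O2 at the transition state. Its neighbour in carbon dioxide has 0.40 e on C7 at the reactant end of the path and 0.50 e on C7 at the transition state.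

B: How far have the bonds come, then?

A: C6-O2 stands at 70% of its change in bond order, and C6-H7 stands at 30% of its change in bond order. C7-H7 stands at 39% of its change in bond order, and on average the three forming and breaking bonds stand at 47% of their change in bond order. The blind forecast that the transition state would be central holds: the saddle point is central.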